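The forecaster thought at once of a double hydrogen shift inside one molecule. The starting structure is `C[NH:9][CH:4](C)[C:3](=[O:5])O`, an amino acid with a methyl group on N9 and another on C4, and the product is `C/N=C(\C)C(O)O`. The labelled equation is `C[NH:9][CH:4](C)[C:3](O)=[O:5]>>C/[N:9]=[C:4](\C)[CH:3](O)[OH:5]`. Read from the drawings, four bonds to hydrogen are at stake. C4-H4 breaks and C3-H4 forms, which carries H4 across to the neighbouring carboxyl carbon. N9-H9 breaks and O5-H9 forms, which carries H9 from nitrogen to the carbonyl oxygen. C4-N9 rises to a double bond, and C3-O5 drops to a single bond. The reacting atoms close a ring of six atoms at the saddle point.

The forecaster reasoned that the shift of H4 between adjacent carbons would demand a tight three-centre arrangement. It reasoned that the transfer of H9 would force the ring of moving atoms to bend sharply, and that neither transfer would be well aligned. The forecaster argued that both shifts should proceed jointly, since the lone pair on nitrogen was thought to push H4 toward C3 while the imine bond develops. The two methyl groups were expected to help the developing imine, but the forecaster judged that this help would not reduce the cost by much. A very costly step was therefore expected. The forecaster assumed that the product would be less stable than the acid, so it expected a late transition state with both hydrogens closer to their destinations than to their origins. For H4 the forecaster pictured a position slightly on the C3 side of the midpoint. For H9 the forecaster expected a clearly stretched bond to nitrogen, in the manner of a proton on its way to an oxygen.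

The calculated geometry comes before any energy. For the migrating H4, the bond to its old carbon starts from a C4-H4 distance of 1.12 Å at the reactant end of the path, and the saddle point has a C4-H4 distance of 1.69 Å at the transition state. On the receiving side the calculation gives a C3-H4 distance of 1.29 Å, against a C3-H4 distance of 1.11 Å at the product end of the path. On this distance, the blind forecast of 1.40 Å for C3-H4 at the transition state came out 0.11 Å too long, which counts as a hit.

The second hydrogen is the next question. The calculation gives an N9-H9 distance of 1.02 Å at the reactant end of the path and then an N9-H9 distance of 1.03 Å at the transition state. On this bond, the forecast of 1.25 Å for N9-H9 came out 0.22 Å too long. The oxygen that is to receive H9 stands at an O5-H9 distance of 2.02 Å, whereas the finished hydroxyl group has an O5-H9 distance of 0.98 Å at the product end of the path.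

How far each bond has come is a matter of bond orders, and a convention is needed for them: the charges are IAO charges and the bond orders are of Wiberg's kind, in the IAO basis, at B3LYP-D3(BJ)/def2-SVP. For the pair of bonds around H4, C4-H4 has made 75% of its change in bond order at the transition state, and C3-H4 has made 61% of its change in bond order. For the pair around H9, N9-H9 has made 9% of its change in bond order, and O5-H9 has made 6% of its change in bond order. As for the sequence, along the path N9-H9 lags behind C3-H4, and along the path N9-H9 and O5-H9 change together. Along the path the bonds change in one stage. The calculation also gives a synchronicity of 0.47 at the transition state. Over all four, the four forming and breaking bonds have made 38% of their change in bond order on average at the transition state. On the position of the saddle point, the blind forecast that the transition state would be late does not hold: the saddle point is early.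

The charges on the two ends of the carbonyl group can be followed as well. The calculation gives O5 with a charge of -0.45 e at the reactant end of the path and O5 with a charge of -0.64 e at the transition state. For the carbon it gives C3 with a charge of 0.52 e at the reactant end of the path and C3 with a charge of 0.38 e at the transition state.

What remains is the energy, and here a second convention applies: the level is ωB97M-V/def2-TZVP//B3LYP-D3(BJ)/def2-SVP in the gas phase and the energies are given in electronic energy, unless something else is named; a barrier is counted from the minimum at the reactant end of the path. Between reactant and product the calculation gives an 18.6 kcal/mol reaction energy in electronic energy between the minima at the two ends of the path at ωB97M-V/def2-TZVP//B3LYP-D3(BJ)/def2-SVP in the gas phase. For the climb to the saddle point it gives a barrier of 50.0 kcal/mol in electronic energy above the minimum at the reactant end of the path at ωB97M-V/def2-TZVP//B3LYP-D3(BJ)/def2-SVP in the gas phase. On the barrier, the blind forecast of 68.0 kcal/mol for the barrier in electronic energy above the minimum at the reactant end of the path at ωB97M-V/def2-TZVP//B3LYP-D3(BJ)/def2-SVP in the gas phase came out 18.0 kcal/mol too high.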